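I have to make two bonds in `Br/[CH:5]=[CH:6]/[CH:4]=[CH2:7].Fc1cc(F)cc(C[CH:2]=[O:3])c1>>Fc1cc(F)cc(C[C@H:2]2[C@@H:5](Br)[CH:6]=[CH:4][CH2:7][O:3]2)c1`: C5-C2 forms and C7-O3 forms. C2-O3 drops to a single bond. C5-C6 drops to a single bond, and so does C4-C7. C6-C4 rises to a double bond.

As drawn, from left to right, this step is a hetero-Diels-Alder reaction of a diene with a heterodienophile.

Now I read the partners. C5 carries the bromine. C7 is the methylene end of the diene. C2 is the carbonyl carbon, and it carries a methylene linked to a benzene ring with two fluorine atoms. The product ring holds six atoms: O3, C2, C5, C6, C4 and C7.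

I fix the structures next. The saddle point and the minima on both sides were optimised at B3LYP-D3(BJ)/def2-SVP in the gas phase, and every other level is a single point on those geometries. At the saddle point the reacting atoms form a ring of six atoms, and its shape is endo.

Three things are open. How high is this saddle point? How far does that number differ from level to level? What is the reaction energy at each level?

Energies are given in electronic energy at B3LYP-D3(BJ)/def2-SVP in the gas phase and a barrier is counted from the separated molecules, unless something else is named.

I take the shifts before the barriers. I start with the same functional and another basis set. Going from B3LYP-D3(BJ)/def2-SVP to B3LYP-D3(BJ)/6-31G(d)//B3LYP-D3(BJ)/def2-SVP, in electronic energy in the gas phase, moves the barrier, counted from the separated molecules, by 0.6 kcal/mol: the two values count as about the same. Now I change the functional and stay on the basis set of the geometry's own level. Going from B3LYP-D3(BJ)/def2-SVP to PBE0-D3(BJ)/def2-SVP//B3LYP-D3(BJ)/def2-SVP, in electronic energy in the gas phase, lowers the barrier, counted from the separated molecules, by 1.3 kcal/mol. I keep that functional and change the basis set. Going from B3LYP-D3(BJ)/def2-SVP to PBE0-D3(BJ)/def2-TZVP//B3LYP-D3(BJ)/def2-SVP, in electronic energy in the gas phase, raises the barrier, counted from the separated molecules, by 2.4 kcal/mol. Two levels remain, each with a functional of its own, and I take them in turn. Going from B3LYP-D3(BJ)/def2-SVP to ωB97M-V/def2-TZVP//B3LYP-D3(BJ)/def2-SVP, in electronic energy in the gas phase, raises the barrier, counted from the separated molecules, by 6.7 kcal/mol. Then, going from B3LYP-D3(BJ)/def2-SVP to ωB97X-D/def2-TZVP//B3LYP-D3(BJ)/def2-SVP, in electronic energy in the gas phase, raises the barrier, counted from the separated molecules, by 8.5 kcal/mol.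

Now the barriers themselves, in the same order. The calculation opens with a barrier that comes to 15.8 kcal/mol above the separated molecules, in electronic energy at B3LYP-D3(BJ)/def2-SVP in the gas phase. Next I write down a barrier that comes to 15.2 kcal/mol above the separated molecules, in electronic energy at B3LYP-D3(BJ)/6-31G(d)//B3LYP-D3(BJ)/def2-SVP in the gas phase. Then I have a barrier that comes to 14.5 kcal/mol above the separated molecules, in electronic energy at PBE0-D3(BJ)/def2-SVP//B3LYP-D3(BJ)/def2-SVP in the gas phase. My list goes on with a barrier that comes to 18.2 kcal/mol above the separated molecules, in electronic energy at PBE0-D3(BJ)/def2-TZVP//B3LYP-D3(BJ)/def2-SVP in the gas phase. After that stands a barrier that comes to 22.5 kcal/mol above the separated molecules, in electronic energy at ωB97M-V/def2-TZVP//B3LYP-D3(BJ)/def2-SVP in the gas phase. I close this list with a barrier that comes to 24.3 kcal/mol above the separated molecules, in electronic energy at ωB97X-D/def2-TZVP//B3LYP-D3(BJ)/def2-SVP in the gas phase.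

Now the reaction energies, in that order again. I start from a reaction energy that comes to -30.5 kcal/mol between the separate, relaxed molecules of the two sides, in electronic energy at B3LYP-D3(BJ)/def2-SVP in the gas phase. Next I note a reaction energy that comes to -31.1 kcal/mol between the separate, relaxed molecules of the two sides, in electronic energy at B3LYP-D3(BJ)/6-31G(d)//B3LYP-D3(BJ)/def2-SVP in the gas phase. Then comes a reaction energy that comes to -38.2 kcal/mol between the separate, relaxed molecules of the two sides, in electronic energy at PBE0-D3(BJ)/def2-SVP//B3LYP-D3(BJ)/def2-SVP in the gas phase. The computed step also has a reaction energy that comes to -33.2 kcal/mol between the separate, relaxed molecules of the two sides, in electronic energy at PBE0-D3(BJ)/def2-TZVP//B3LYP-D3(BJ)/def2-SVP in the gas phase. I add a reaction energy that comes to -31.0 kcal/mol between the separate, relaxed molecules of the two sides, in electronic energy at ωB97M-V/def2-TZVP//B3LYP-D3(BJ)/def2-SVP in the gas phase. My last entry is a reaction energy that comes to -28.7 kcal/mol between the separate, relaxed molecules of the two sides, in electronic energy at ωB97X-D/def2-TZVP//B3LYP-D3(BJ)/def2-SVP in the gas phase.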